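Read from left to right, the structures of `CC[C@:1]1(c2ccc(F)cc2)[CH2:2][C:6](=O)[O:8]1>>CC[C:1](c1ccc(F)cc1)=[CH2:2].O=[C:6]=[O:8]` place an ethyl group and a para-fluorophenyl group on C1, which also carries the ring oxygen O8 and the methylene carbon C2. C2 bears two hydrogens and links C1 to the carbonyl carbon C6, and C6 is bonded back to O8, so the reactant holds a four-membered ring. C2 and C6 carry no substituent beyond those hydrogens and the carbonyl oxygen. On the right stand the alkene `[CH2:2]=[C:1](CC)c1ccc(F)cc1`, with the ethyl and para-fluorophenyl groups still on C1, and carbon dioxide `O=C=O`.

As drawn, from left to right, this step is a loss of carbon dioxide from a beta-lactone ([2+2] cycloreversion to an alkene).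

Of the ring bonds, C2-C6 breaks and C1-O8 breaks, while C2-C1 rises to a double bond and O8-C6 rises to a double bond. The saddle point of this change and the minima on both sides were optimised at B3LYP-D3(BJ)/def2-SVP, and every other level named below is a single point on those geometries. How high is the barrier at each level? How far does each value stand from the one at the geometry's own level? And what does each level give for the reaction energy?

What follows is electronic energy at B3LYP-D3(BJ)/def2-SVP in the gas phase wherever nothing else is named, with each barrier counted from the reactant at its lowest located minimum. For the geometry's own level, the calculation gives a barrier in electronic energy above the reactant at its lowest located minimum at B3LYP-D3(BJ)/def2-SVP in the gas phase that comes to 31.1 kcal/mol. The first single point returns a barrier in electronic energy above the reactant at its lowest located minimum at B3LYP/6-31G(d)//B3LYP-D3(BJ)/def2-SVP in the gas phase that comes to 30.8 kcal/mol. Holding the basis set of the geometry's level and changing the functional, the second single point returns a barrier in electronic energy above the reactant at its lowest located minimum at PBE0-D3(BJ)/def2-SVP//B3LYP-D3(BJ)/def2-SVP in the gas phase that comes to 36.8 kcal/mol. With another functional and another basis set, the third single point returns a barrier in electronic energy above the reactant at its lowest located minimum at M06-2X/6-311+G(d,p)//B3LYP-D3(BJ)/def2-SVP in the gas phase that comes to 37.8 kcal/mol.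

Turning from the saddle point to the two products, the geometry's own level has a reaction energy of -7.4 kcal/mol in electronic energy between the separate, relaxed molecules of the two sides at B3LYP-D3(BJ)/def2-SVP in the gas phase. The first single point has a reaction energy of -10.2 kcal/mol in electronic energy between the separate, relaxed molecules of the two sides at B3LYP/6-31G(d)//B3LYP-D3(BJ)/def2-SVP in the gas phase. The second has a reaction energy of -0.4 kcal/mol in electronic energy between the separate, relaxed molecules of the two sides at PBE0-D3(BJ)/def2-SVP//B3LYP-D3(BJ)/def2-SVP in the gas phase. The third has a reaction energy of -7.1 kcal/mol in electronic energy between the separate, relaxed molecules of the two sides at M06-2X/6-311+G(d,p)//B3LYP-D3(BJ)/def2-SVP in the gas phase.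

Now the barriers once more, each set against the geometry's own level, in the order used above. For the first single point, going from B3LYP-D3(BJ)/def2-SVP to B3LYP/6-31G(d)//B3LYP-D3(BJ)/def2-SVP, in electronic energy in the gas phase, moves the barrier, counted from the reactant at its lowest located minimum, by 0.4 kcal/mol, which counts as about the same. For the second, going from B3LYP-D3(BJ)/def2-SVP to PBE0-D3(BJ)/def2-SVP//B3LYP-D3(BJ)/def2-SVP, in electronic energy in the gas phase, raises the barrier, counted from the reactant at its lowest located minimum, by 5.6 kcal/mol. For the third, going from B3LYP-D3(BJ)/def2-SVP to M06-2X/6-311+G(d,p)//B3LYP-D3(BJ)/def2-SVP, in electronic energy in the gas phase, raises the barrier, counted from the reactant at its lowest located minimum, by 6.6 kcal/mol.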